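Look at what sits on and next to the reacting atoms in this reaction: `[H]/[N:9]=[CH:5]\C.C[C:4](=[CH2:7])[CH3:3]>>C[C:4]([CH2:7][CH:5](C)[NH2:9])=[CH2:3]`. A class means here the same pattern of bonds that form, break or change their order, between the same elements; its members are steps of two public data sets, computed anew. On the left you have the imine `[H]/[N:9]=[CH:5]\C`. Its carbon, C5, carries a methyl group and a hydrogen and is double-bonded to N9, and N9 carries one hydrogen of its own. The partner is the alkene `[CH2:7]=[C:4](C)[CH3:3]`. Its central carbon, C4, carries a methyl group that stays a spectator, a methylene end, C7, joined by the double bond, and a second methyl group, C3, joined by a single bond. One of the hydrogens on C3 is named H3.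

What joins the two molecules? C5-C7 forms, a new carbon-carbon bond between the imine carbon and the methylene end of the alkene. And where does H3 go? C3-H3 breaks and N9-H3 forms, so the hydrogen passes from carbon to nitrogen. What becomes of the two double bonds? C5-N9 drops to a single bond, C4-C7 drops to a single bond, and C3-C4 rises to a double bond. Which atoms take part at the saddle point? C5, C7, C4, C3, H3 and N9 form a ring of six atoms there.

In the product, C5 bears its methyl group, its hydrogen, an amino group and the new link to C7. N9 now has two hydrogens, and C3 is a methylene end, double-bonded to C4.

On geometries from B3LYP-D3(BJ)/def2-SVP throughout: electronic energies in the gas phase, with barriers from the separated molecules. This step's barrier reads 30.3 kcal/mol at M06-2X/def2-TZVP and 32.0 kcal/mol at ωB97M-V/def2-TZVP, a move by +1.7 kcal/mol. For that change the class's median is +1.4 kcal/mol over 52 steps computed alike; eight of ten lie between +0.3 kcal/mol and +2.1 kcal/mol; this step lies inside that span. In eight of ten or more of these steps the class's median, added to the barrier at M06-2X/def2-TZVP, gave the barrier at ωB97M-V/def2-TZVP to within 1.1 kcal/mol: on a next step of the class computed alike allow for that much. For this step too the sum came within the allowance: 31.7 kcal/mol, 0.3 kcal/mol from its barrier at ωB97M-V/def2-TZVP; without the median added the miss is 1.7 kcal/mol; this step is itself among the 52 steps counted.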